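`CC(C)(C)[S@:2]([S:7][CH3:6])=[O:3]>>[CH2:6]=[S:7].CC(C)(C)[S:2][OH:3]`

`N#C[S@:2]([S:7][CH3:6])=[O:3]>>[CH2:6]=[S:7].N#C[S:2][OH:3]`

The two reactions drawn here belong to one class: read from left to right, each is a syn elimination of a thiosulfinate over five centres, giving a thiocarbonyl compound and a sulfenic acid.

The single change between the two structures is the group bonded to S2, an atom that loses a bond in the reaction: the tert-butyl member carries a tert-butyl group there, the cyano member a cyano group. In each reactant, S2 also bears the doubly bonded oxygen O3 and the sulfur S7, and S7 bears a methyl group with carbon C6, of which H6 is one hydrogen. In both members, H6-O3 forms, H6-C6 breaks and S7-S2 breaks. C6-S7 rises to a double bond and S2-O3 drops to a single bond. At the transition state, S2, O3, H6, C6 and S7 form a ring of five atoms. One product is the thiocarbonyl compound of C6 and S7, the same for both members; the other is a sulfenic acid in which S2 retains the changed group and O3 now bears the former H6.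

Gaps of 1.0 kcal/mol or less are left uncalled; either member's barrier starts from the reactant at its lowest located minimum; the barriers are given in electronic energy, in the gas phase; the geometries come from B3LYP-D3(BJ)/def2-SVP for both levels.

For the tert-butyl member the barrier at B3LYP-D3(BJ)/def2-SVP is 18.1 kcal/mol, for the cyano member it is 15.8 kcal/mol; the gap is 2.3 kcal/mol, and the lower barrier is the cyano member's.

At ωB97M-V/def2-TZVP, the tert-butyl member has a barrier of 28.2 kcal/mol and the cyano member one of 28.7 kcal/mol: the two lie 0.5 kcal/mol apart, too close to call.

The barriers move by +10.1 kcal/mol for the tert-butyl member and by +12.9 kcal/mol for the cyano member between B3LYP-D3(BJ)/def2-SVP and ωB97M-V/def2-TZVP: the gap (the cyano member's barrier less the tert-butyl member's) goes from -2.3 kcal/mol to +0.5 kcal/mol and so moves by 2.8 kcal/mol.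

Among 87 counted pairs that 71 reactions of the class form, by size, the median move is 11.2 kcal/mol for a barrier and 0.7 kcal/mol for a gap, and eight gaps of ten move by 1.3 kcal/mol or less; taken over the 39 pairs whose gap is called at B3LYP-D3(BJ)/def2-SVP: the same order at ωB97M-V/def2-TZVP in 30, the other order in 1, too close to call in 8; this pair is among those counted.

When a further pair of the class is taken up, the gap at B3LYP-D3(BJ)/def2-SVP carries over to ωB97M-V/def2-TZVP as it is, within 1.3 kcal/mol in eight cases of ten; a single barrier is another matter: its median move, 11.2 kcal/mol, is at least twice the gap's, 0.7 kcal/mol; the 1.3 kcal/mol comes from the spread of the gaps' moves and says nothing of the error of either level.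

This pair's own move of the gap, 2.8 kcal/mol, lies beyond the 1.3 kcal/mol that covers eight cases of ten; the pair's order, called at B3LYP-D3(BJ)/def2-SVP, comes too close to call at ωB97M-V/def2-TZVP.

How often such an estimate holds was counted on some computed cases of the class; for further cases it may hold less often.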